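`[H]/N=N/[C:8](=O)[CH2:6][CH2:4]N`

An amino group at C4 and a carbonyl group at C8 flank the reacting atoms in `[H]/N=N/[C:8](=O)[CH2:6][CH2:4]N>>N[CH:4]=[CH2:6].[H]/N=N/[CH:8]=O`.

A carbon-hydrogen bond forms, a carbon-carbon bond breaks, a carbon-hydrogen bond breaks and a carbon-carbon single bond becomes a double bond: this step and the other members of its class, steps that start from one molecule, taken from two public data sets and computed anew, share this pattern of bonds.

The class takes in which changing bonds share an atom and leaves out all else in a structure; in size the members go up to 10 non-hydrogen atoms.

What is the starting molecule? It is an open chain of three carbons, with no ring anywhere in it. C8 is the carbonyl carbon, and it also bears a pair of nitrogen atoms joined by a double bond, the outer nitrogen carrying one hydrogen. C6 is a methylene group between C8 and C4. C4 is a methylene group too: it bears the amino group, H4 and another hydrogen.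

Which atoms react? There are four of them: C4, C6, C8 and H4. At the saddle point these reacting atoms form a ring of four atoms.

Which bonds change? C4-H4 breaks and C6-C8 breaks. C8-H4 forms. C6-C4 rises to a double bond.

What does the step leave behind? One molecule gives two, `N[CH:4]=[CH2:6]` and `[H]/N=N/[CH:8]=O`. In the smaller chain, C4 now bears the amino group and one hydrogen, and C6 bears two hydrogens. In the other molecule, C8 now bears the former H4, the carbonyl oxygen and the nitrogen pair.

In this class one molecule passes through the saddle point; its barriers here are measured from the minimum at the reactant end of the path, at B3LYP-D3(BJ)/def2-SVP, on that level's own geometries and harmonic frequencies, the gas ideal at 1 atm, 298.15 K.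

A Gibbs free energy of activation adds to the electronic barrier the changes in zero-point energy, thermal enthalpy and, times minus the temperature, entropy.

A correction of -2.1 kcal/mol leads from this step's barrier of 59.2 kcal/mol in electronic energy to 57.1 kcal/mol in free energy.

Among 270 steps of this class the correction runs from -6.1 kcal/mol to -2.0 kcal/mol in four cases of five, with -3.1 kcal/mol as its median; the step told here lies inside that range.

A margin of 3.0 kcal/mol around the electronic barrier less 3.1 kcal/mol took in at least four in five of these steps: keep it for a further step.

Here: 56.1 kcal/mol with the median correction, 57.1 kcal/mol by the calculation: 1.0 kcal/mol apart, inside the margin.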